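Four bonds are at issue in `C[C:6]1(C)[C:2](=O)[O:7][C@@H:5]1CC#N>>C[C:6](C)=[CH:5]CC#N.O=[C:2]=[O:7]`: C6-C2, C5-O7, C6-C5 and O7-C2.

As drawn, from left to right, this step is a loss of carbon dioxide from a beta-lactone ([2+2] cycloreversion to an alkene).

What is the starting molecule? It is `C[C:6]1(C)[C:2](=O)[O:7][C@@H:5]1CC#N`, and it holds a four-membered ring of C2, O7, C5 and C6. C2 is the carbonyl carbon of this ring. It carries one oxygen outside the ring by a double bond, and its link to O7 makes the ring a cyclic ester.

Which bonds are broken? C6-C2 breaks, and C5-O7 breaks. These two ring bonds share no atom. C6-C2 joins the carbonyl carbon to the carbon with the methyl groups, while C5-O7 joins the ring oxygen to the carbon with the side chain. With both gone, the ring has come apart into two fragments, one holding C2 and O7, the other holding C5 and C6.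

Which bonds are made? No pair of atoms that stands apart in the reactant ends up bonded. The change lies in two ring bonds that stay. C6-C5 is a single bond as drawn, and it rises to a double bond. O7-C2 is also a single bond as drawn, and it too rises to a double bond.

What comes out? One fragment is the alkene `CC(C)=CCC#N`, and the other is carbon dioxide, `O=[C:2]=[O:7]`, in which C2 carries O7 and the former carbonyl oxygen.

What sits on the atoms that react? C6 carries two methyl groups and no hydrogen. C5 carries one hydrogen and a cyanomethyl side chain, with a methylene carbon standing between C5 and the cyano group. The cyano group therefore sits on the next carbon along, and neither it nor the methylene carbon has a bond on the list of changes. O7 carries nothing beyond its two ring bonds.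

What becomes of the stereocentre? C5 has four different neighbours as drawn: O7, C6, its hydrogen and the methylene carbon. In the alkene it has three neighbours. C6 there still holds its two identical methyl groups, so the alkene has no cis and trans forms.

At B3LYP-D3(BJ)/def2-SVP in the gas phase: electronic energies, counted from the minimum at the reactant end of the path; a bond's progress is the share made of its change in Wiberg bond order between the path's two ends. The barrier comes to 40.6 kcal/mol, the reaction energy to -14.3 kcal/mol. At the saddle point C6-C2 measures 1.81 Å (bond order 0.52) and C5-O7 measures 2.11 Å (bond order 0.22).

The 142 steps of its class, computed alike, have a median of 59% for how far the two breaking bonds have come at the saddle point, and eight of ten lie between 57% and 60%; here it is 59% on the mean: this step lies at that median. Up to a reaction energy of -14.7 kcal/mol, their median, these steps make up the more downhill half, with saddle points at a median of 59%; the other half at 59%: within a point of each other: in this class the two halves do not part; this step is of the less downhill half. From class to class: of the 87 classes computed alike, the third whose median reaction energies are the most downhill (-107.9 kcal/mol to -31.5 kcal/mol) has its classes' saddle points at a median of 27%, the middle third 39%, the third at the uphill end (-9.5 kcal/mol to +39.7 kcal/mol) 51%; this step's class, at -14.7 kcal/mol, is of the middle third; for related steps textbooks know this direction, the more downhill the earlier the saddle point, as the Hammond postulate.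

Of every 100 steps of this step's class 0 have the bond in C6-C2's place further along at the saddle point, 98 the one in C5-O7's place, and in 2 the two are level or no call can be made; in this step C5-O7 is the further along. On a next step of this step's class allow for 2 points to either side of the class's median: eight of ten or more of its steps lie within that.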